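The bonds that have to be made and broken are read from the labelled reaction `C[Si](C)(C)O[C@H:3](C)/[CH:4]=[CH:8]\[CH:7]=[CH2:5]>>C[Si](C)(C)O/[C:3](C)=[CH:4]/[CH:8]=[CH:7]\[CH3:5]`: H3-C5 forms and H3-C3 breaks. As drawn, from left to right, this step is a [1,5]-sigmatropic hydrogen shift. The reactant is an open chain of six carbons, running from a methyl group through C3, C4, C8 and C7 to C5. Its two double bonds lie between C4 and C8 and between C7 and C5, and a single bond joins C8 to C7, so the four carbons C4, C8, C7 and C5 form a conjugated diene with a methylene end at C5. The double bond between C4 and C8 is drawn with C3 and C7 cis to each other. C3 is a saturated carbon attached to the diene at C4. It carries four different groups: H3, a methyl group, the oxygen of a trimethylsilyl ether, and C4 itself, and it is drawn as a stereocentre. The carbon that gives up the hydrogen thus bears an oxygen substituent and a methyl group. The carbon that takes up the hydrogen, C5, bears two hydrogens and no other substituent. C4, C8 and C7 each carry one hydrogen. In the product the chain of six carbons is unchanged, and the oxygen-silicon bond and the bond from C3 to oxygen stand as they did in the reactant. C5 now carries three hydrogens and is a methyl group, the former H3 being one of the three. C3 carries the silyl ether oxygen and the methyl group and has no hydrogen left, and the stereocentre is gone. The bonding pattern of the chain moves along with the hydrogen: C3-C4 rises to a double bond, C8-C7 rises to a double bond, C4-C8 drops to a single bond, and C7-C5 drops to a single bond. The product is therefore a silyl enol ether whose enol double bond is conjugated with a second double bond. As drawn, the oxygen on C3 and C8 are trans across the new double bond between C3 and C4, while C4 and C5 are cis across the new double bond between C8 and C7. At B3LYP-D3(BJ)/def2-SVP in the gas phase: electronic energies, counted from the minimum at the reactant end of the path; a bond's progress is the share made of its change in Wiberg bond order between the path's two ends. 29.4 kcal/mol up to the saddle point, -8.5 kcal/mol from end to end of the path. The saddle point in numbers: H3-C5 1.43 Å (bond order 0.46) and H3-C3 1.42 Å (bond order 0.45). The 508 steps of its class, computed alike, have a median of 49% for how far the two forming and breaking bonds have come at the saddle point, and eight of ten lie between 47% and 51%; here it is 49% on the mean: this step lies inside that span. Of these steps the half with a reaction energy of -3.4 kcal/mol or under has its saddle points at a median of 49%, the other half at 50%: within a point of each other: in this class the two halves do not part; this step is of the half with the lower reaction energies. Three classes, computed alike and ordered by their median reaction energies, each with that median and, behind it, the median of how far the bonds have come at its saddle points: a 1,3-dipolar cycloaddition of a nitrile sulfide to an alkyne, 205 steps: -75.4 kcal/mol, 18%; a 1,3-dipolar cycloaddition of an azide to an alkene, 434 steps: -21.0 kcal/mol, 35%; this step's class, 508 steps: -3.4 kcal/mol, 49%. Within 2 points of the median of this step's class: there lie eight of ten or more of its steps, and so much a next step of the class has to allow for.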